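`Cc1n[n:1]([CH3:8])c[cH:7]1`

Let me list the bonds. C8-H8 breaks. C7-H7 breaks. H8-H7 forms, and that new bond is the hydrogen molecule that leaves. Two bonds broken, one bond made.

Now the starting structure, `Cc1n[n:1]([CH3:8])c[cH:7]1`. It is a five-membered ring with two adjacent nitrogens. N1 carries the methyl group whose carbon is C8, and H8 is one of that methyl group's hydrogens. C7 is a ring carbon, and H7 is its only hydrogen. One ring carbon stands between N1 and C7. I commit to that map.

What remains once H8 and H7 are gone? I read `CC1=[C:7]=C[N+:1](=[CH2:8])[N-]1`. C8 is now a methylene end, and C8-N1 rises to a double bond. N1 is drawn with a positive formal charge, the neighbouring nitrogen with a negative one. C7 has no hydrogen and is drawn with two double bonds inside the ring. The other product is `[H][H]`.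

At the saddle point the reacting atoms form a ring of six atoms. I leave the shape there.

The saddle point and the minima on both sides were optimised at B3LYP-D3(BJ)/def2-SVP. Each other level is a single point on those geometries. Before any energy I fix my convention: unless something else is named, an energy here is an electronic energy at B3LYP-D3(BJ)/def2-SVP in the gas phase, and a barrier is counted from the minimum at the reactant end of the path.

How high is the climb? How does the value move when the level is changed? I take the levels one by one.

For the geometry's own level the calculation gives a barrier of 145.8 kcal/mol in electronic energy above the minimum at the reactant end of the path at B3LYP-D3(BJ)/def2-SVP in the gas phase. Next level: the calculation gives a barrier of 148.4 kcal/mol in electronic energy above the minimum at the reactant end of the path at B3LYP/def2-SVP//B3LYP-D3(BJ)/def2-SVP in the gas phase. Third level: the calculation gives a barrier of 145.0 kcal/mol in electronic energy above the minimum at the reactant end of the path at ωB97M-V/def2-TZVP//B3LYP-D3(BJ)/def2-SVP in the gas phase.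

Now the energy between the two ends of the path. What does each level say there? The calculation gives a reaction energy in electronic energy between the minima at the two ends of the path at B3LYP-D3(BJ)/def2-SVP in the gas phase that comes to 115.5 kcal/mol. Then it gives a reaction energy in electronic energy between the minima at the two ends of the path at B3LYP/def2-SVP//B3LYP-D3(BJ)/def2-SVP in the gas phase that comes to 115.8 kcal/mol. Then it gives a reaction energy in electronic energy between the minima at the two ends of the path at ωB97M-V/def2-TZVP//B3LYP-D3(BJ)/def2-SVP in the gas phase that comes to 113.3 kcal/mol.

Back to the climb, now as shifts against the geometry's own level, in the same order. By the calculation, going from B3LYP-D3(BJ)/def2-SVP to B3LYP/def2-SVP//B3LYP-D3(BJ)/def2-SVP, in electronic energy in the gas phase, raises the barrier, counted from the minimum at the reactant end of the path, by 2.6 kcal/mol. And by the calculation, going from B3LYP-D3(BJ)/def2-SVP to ωB97M-V/def2-TZVP//B3LYP-D3(BJ)/def2-SVP, in electronic energy in the gas phase, moves the barrier, counted from the minimum at the reactant end of the path, by 0.8 kcal/mol, which counts as about the same.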